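Look first at what the forecaster had in front of it: the structures, the bonds that change, the level and the medium, and not one number from the calculation. You get the same view, so here is the reaction as drawn: `CC(=O)[CH:3]=[N+:9]=[N-:7].COC(OC)[C:2](C)=[CH2:5]>>COC(OC)[C@@:2]1(C)[N:7]=[N:9][C@H:3](C(C)=O)[CH2:5]1`. The step drawn here, read from left to right, is a 1,3-dipolar cycloaddition of a diazo compound to an alkene. Partner A is `CC(=O)[CH:3]=[N+:9]=[N-:7]`, which bears C3, N7 and N9, and partner B is `[CH2:5]=[C:2](C)C(OC)OC`, which bears C2 and C5.

What can you read off the drawing? In partner A, C3 carries an acetyl group and a hydrogen, and it is joined by a double bond to N9, which bears a positive formal charge. N9 is joined by a double bond to the terminal N7, which bears a negative formal charge. In partner B, the methylene end C5 is joined by a double bond to C2, and C2 carries a methyl group and a dimethoxymethyl group. Two bonds form, C3-C5 and N7-C2. C3-N9 drops to a single bond, and so does C5-C2. The product holds a ring of five atoms, with a double bond between N7 and N9.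

What would you make of that with no computer at hand? The forecaster reasoned that the acetyl group would make C3 the more electrophilic end of the diazo unit (a mistake, since the carbon of a diazo compound is its nucleophilic end), and that C5 would be the donor end of the alkene. The forecaster expected N7-C2 to lag at the fully substituted C2, and it pictured C3-C5 as clearly shorter than N7-C2 at the transition state. The forecaster argued that the barrier should be raised by an alkene with only alkyl activation, by the quaternary centre that had to form, and by the freedom that two molecules should lose in coming together. The forecaster pictured the ring as only partly formed at the transition state, and it judged that position central.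

Now turn to the saddle point, which has a single imaginary frequency of 463i cm-1. Its reacting atoms form a ring of five atoms, and it is s-trans, with the oxygen of the carbonyl group on the side of its bond to C3 away from C3-N9.

How long are the new bonds there? The optimised structure has C3-C5 measuring 2.21 Å at the transition state. The forecast of 2.20 Å for C3-C5 was 0.01 Å too short, which counts as a hit. At the other end of the ring, the calculation finds N7-C2 measuring 2.23 Å; the forecast of 2.50 Å for N7-C2 was 0.27 Å too long. For comparison, the ring in the product has C3-C5 measuring 1.52 Å at the product end of the path and N7-C2 measuring 1.50 Å.

Next, electrons instead of distances. By bond order is meant the Wiberg bond order in the IAO basis, by charge the IAO charge, at B3LYP-D3(BJ)/def2-SVP. The new bonds carry a C3-C5 bond order of 0.36 at the transition state and an N7-C2 bond order of 0.31. The old framework of the partners shows a C3-N9 bond order of 1.23, a C5-C2 bond order of 1.52 and an N9-N7 bond order of 2.27.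

How far have the bonds come? C3-C5 has made 36% of its change in bond order, and N7-C2 has made 32% of its change in bond order. On average the two forming bonds stand at 34% of their change in bond order, with a synchronicity of 0.94 at the transition state. The blind forecast that the transition state would be central does not hold: the transition state is early.

What does this geometry cost? Energies are given in free energy (harmonic, 1 M) at M06-2X/def2-TZVP//B3LYP-D3(BJ)/def2-SVP in the gas phase and a barrier is counted from the separated molecules, unless something else is named. Partner A needs 23.3 kcal/mol of electronic energy to distort partner A into its transition-state shape at B3LYP-D3(BJ)/def2-SVP in the gas phase. Partner B needs 8.6 kcal/mol of electronic energy to distort partner B into its transition-state shape at B3LYP-D3(BJ)/def2-SVP in the gas phase. Against that stands an electronic interaction energy of -18.8 kcal/mol between the two distorted partners at the transition state at B3LYP-D3(BJ)/def2-SVP in the gas phase. The saddle point comes out at a 13.0 kcal/mol barrier above the separated molecules, in electronic energy at B3LYP-D3(BJ)/def2-SVP in the gas phase.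

And a surrounding medium? At B3LYP-D3(BJ)/def2-SVP, in electronic energy, a conductor-like polarizable continuum model of acetonitrile in place of the gas phase raises the barrier, counted from the separated molecules, by 2.0 kcal/mol. At B3LYP-D3(BJ)/def2-SVP, in electronic energy, the SMD (solvation model based on density) continuum model of acetonitrile in place of the gas phase moves the barrier, counted from the separated molecules, by 0.9 kcal/mol: the two values count as about the same.

Where does the path end? The step closes with a reaction energy of -14.6 kcal/mol between the separate, relaxed molecules of the two sides, in free energy (harmonic, 1 M) at M06-2X/def2-TZVP//B3LYP-D3(BJ)/def2-SVP in the gas phase.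

That leaves the climb itself, the figure you came for. On the geometries optimised at B3LYP-D3(BJ)/def2-SVP, the saddle point's and those of the minima on both sides, the barrier in free energy (harmonic, 1 M) above the separated molecules in the gas phase comes to 25.4 kcal/mol at B3LYP-D3(BJ)/def2-SVP, 28.6 kcal/mol at B3LYP-D3(BJ)/def2-TZVP, 24.8 kcal/mol at PBE0-D3(BJ)/def2-SVP, 29.0 kcal/mol at ωB97X-D/6-311+G(d,p) and 31.3 kcal/mol at M06-2X/def2-TZVP. The blind forecast of 27.0 kcal/mol for the barrier in free energy (harmonic, 1 M) above the separated molecules at M06-2X/def2-TZVP//B3LYP-D3(BJ)/def2-SVP in the gas phase was 4.3 kcal/mol too low.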